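Which bonds between the labelled atoms have to be made and broken in `COC(=O)[C:8]1=[CH:9][C@@H:2]2C[C@@](C)(F)[C@H:6]1[O:7][C:3]2=O>>COC(=O)[C:8]1=[CH:6][C@](C)(F)C[CH:2]=[CH:9]1.O=[C:3]=[O:7]`?

The step drawn here, read from left to right, is a retro-Diels-Alder loss of carbon dioxide from the bicyclic adduct of a 2-pyrone and an alkene.

Two bonds break: C2-C3 and C6-O7. No two atoms that stand apart on the left are joined on the right, and the new bonds of the product side are new double bonds between atoms already joined. C2-C9 rises to a double bond. C8-C6 rises to a double bond as well. C9-C8, the carbon-carbon double bond of the reactant, drops to a single bond. O7-C3 rises to a double bond, and C3, with its carbonyl oxygen and O7, leaves as carbon dioxide.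

The left side is a single molecule, a bicycle: a six-membered carbon ring spanned by a lactone bridge of two atoms. C2 and C6 are its bridgeheads, and each carries one hydrogen. In the bridge, C3 is the carbonyl carbon, bonded to C2 and to O7, and O7 is bonded to C6. The right side holds two molecules: carbon dioxide and a six-membered carbon ring with two double bonds, a cyclohexadiene.

C8 carries the methyl ester group, and C9 carries one hydrogen. C6 is bonded to a ring carbon that bears a methyl group and a fluorine atom. C2 is bonded to the ring methylene, and that methylene is bonded to the same methyl- and fluorine-bearing carbon.

Both levels are run on one set of geometries, from B3LYP-D3(BJ)/def2-SVP; reaction energies are differences between the separate, relaxed molecules of the two sides; electronic energies in the gas phase are used throughout.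

The reaction energy of this step is -4.2 kcal/mol at M06-2X/def2-TZVP, -2.5 kcal/mol at ωB97M-V/def2-TZVP: the reaction energy shifts by +1.7 kcal/mol.

For this class (384 counted steps), the median shift is +1.8 kcal/mol and eight of ten fall between +1.4 kcal/mol and +2.4 kcal/mol; this step, one of those counted, lies inside that span.

For a further step in this class, the class's rule gives that step's reaction energy at ωB97M-V/def2-TZVP as the one at M06-2X/def2-TZVP plus 1.8 kcal/mol, allowing 0.6 kcal/mol (how far that span reaches from its median); that margin is on the change of level alone.

This step by the rule: -4.2 kcal/mol plus 1.8 kcal/mol comes to -2.4 kcal/mol; at ωB97M-V/def2-TZVP the calculation gives -2.5 kcal/mol, a gap of 0.1 kcal/mol, inside the margin.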